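`C[n:6]1[n:5][n:2][c:8](-c2ccc(C(F)(F)F)o2)[n:3]1`

Start with the bonds: which are made, which are broken, and what becomes of C8-N2 and N6-N5 as you read `C[n:6]1[n:5][n:2][c:8](-c2ccc(C(F)(F)F)o2)[n:3]1>>C[N-:6][N+:3]#[C:8]c1ccc(C(F)(F)F)o1.[N:5]#[N:2]` from left to right? The step drawn here, read from left to right, is a loss of dinitrogen from a 2-substituted tetrazole to a nitrile imine. The left side holds one molecule, `C[n:6]1[n:5][n:2][c:8](-c2ccc(C(F)(F)F)o2)[n:3]1`. The tetrazole is a five-membered ring of four nitrogens and one carbon. Walk round it and you pass N6, N5, N2, C8 and N3 in that order. A methyl group stands on N6. C8 carries a furan ring through the furan carbon next to its oxygen, and a trifluoromethyl group stands on the other carbon next to that oxygen. The right side holds two molecules: the nitrile imine `C[N-:6][N+:3]#[C:8]c1ccc(C(F)(F)F)o1` and dinitrogen, `[N:5]#[N:2]`. What is gone? C8-N2 breaks, and N6-N5 breaks. How many ring atoms leave as dinitrogen? Two, N5 and N2. The other three form the chain of the nitrile imine, running N6, N3, C8. Which bonds are new? Every bond on the product side joins two atoms that were already joined in the ring, so the drawing shows no new connection. What you do find are two triple bonds: N5-N2 is drawn as one, and so is C8-N3. And the formal charges? The tetrazole and dinitrogen are drawn with none. In the nitrile imine, N6 bears a formal negative charge and N3 a formal positive one. For both reaction energies the reactant side's energy is taken off the product side's: a difference between the separate, relaxed molecules of the two sides; everything here is at B3LYP-D3(BJ)/def2-SVP in the gas phase, the geometries and harmonic frequencies too; in this class one molecule becomes two. This step's reaction energy is 24.6 kcal/mol in electronic energy and 19.4 kcal/mol with zero-point energy: a correction of -5.2 kcal/mol. The correction is a change in zero-point energy, the energy that every vibration keeps even at absolute zero: two molecules made from one have fewer vibrations together than the one had. Across all classes, over 8,144 computed steps in which one molecule becomes two (none larger than 24 non-hydrogen atoms), the median correction is -3.8 kcal/mol, four in five from -5.0 kcal/mol to -2.4 kcal/mol; a step of an unknown class can go by this: take 3.8 kcal/mol off its electronic reaction energy, give or take 1.4 kcal/mol. Among 274 counted steps of this class the median correction is -5.2 kcal/mol; -5.4 kcal/mol to -4.8 kcal/mol holds four in five; this step's own correction lies inside that range. Knowing the class sharpens the estimate: take 5.2 kcal/mol off the electronic reaction energy of a further step to reach the one with zero-point energy, margin 0.4 kcal/mol, as far as that range reaches from the median; both margins are on the correction between the two kinds of energy, neither on the level's own error. Here the rule by the count of molecules yields 20.8 kcal/mol and the calculation 19.4 kcal/mol: a gap of 1.4 kcal/mol, inside that rule's margin of 1.4 kcal/mol. The class's rule on this step: 24.6 kcal/mol less 5.2 kcal/mol gives 19.4 kcal/mol, which is the computed value to the tenth; of the two the class's rule lands nearer.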